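`Br[C:3](=[CH2:2])[CH:4]=[O:7].C1[CH:9]=[CH:6]1`

Question: what has to happen to C2-C9, O7-C6 and the double bonds beside them in `Br[C:3](=[CH2:2])[CH:4]=[O:7].C1[CH:9]=[CH:6]1>>Br[C:3]1=[CH:4][O:7][C@H:6]2C[C@H:9]2[CH2:2]1`, and what barrier does the calculation give for that step?

The step drawn here, read from left to right, is a hetero-Diels-Alder reaction of a heterodiene with an alkene.

Two bonds have to be made, C2-C9 and O7-C6, and no bond breaks in this step. The heterodiene is `Br[C:3](=[CH2:2])[CH:4]=[O:7]`, an unsaturated aldehyde. Its chain of four atoms runs from the methylene end C2 through C3 and C4 to the carbonyl oxygen O7. C2 bears two hydrogens, C3 bears the bromine and C4 bears one hydrogen. The alkene is `C1[CH:9]=[CH:6]1`, cyclopropene, a ring of three carbon atoms. Its double bond joins C9 and C6, each of which bears one hydrogen, and an unlabelled methylene group links these two atoms as the third ring member.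

C2-C9 forms between the methylene end of the heterodiene and one alkene carbon. O7-C6 forms between the carbonyl oxygen and the other alkene carbon. C2-C3 drops to a single bond, and so does C4-O7. C9-C6 drops to a single bond as well. C3-C4 rises to a double bond. The transition state of this step is endo, and at the saddle point the reacting atoms C2, C3, C4, O7, C6 and C9 form a ring of six atoms.

What is new in the product `Br[C:3]1=[CH:4][O:7][C@H:6]2C[C@H:9]2[CH2:2]1` is a six-membered ring that holds O7, fused to the three-membered ring through C6 and C9. C6 now bears O7, C9 now bears C2, and the bromine on C3 stands on the new double bond.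

Counted from the separated molecules: electronic energies, gas phase, geometries from B3LYP-D3(BJ)/def2-SVP throughout. This step's barrier reads 11.6 kcal/mol at B3LYP/def2-SVP and 4.4 kcal/mol at B3LYP-D3(BJ)/def2-SVP, a move by -7.2 kcal/mol. Of its class 153 steps are computed alike: for them that move has a median of -7.4 kcal/mol, and eight of ten lie between -8.5 kcal/mol and -6.5 kcal/mol: this step lies inside that span. For a next step of this class computed alike: add the class's median to the barrier at B3LYP/def2-SVP and allow for 1.1 kcal/mol: so near the sum came to the barrier at B3LYP-D3(BJ)/def2-SVP in eight of ten or more of these steps. On this step itself 11.6 kcal/mol with the median added gives 4.2 kcal/mol, 0.2 kcal/mol from the 4.4 kcal/mol at B3LYP-D3(BJ)/def2-SVP: within that allowance.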